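Exam question: what happens, bond by bond, along the path of the reaction `C/[CH:9]=[CH:3]\[CH2:2][O:8]/[CH:4]=[CH:5]/c1ccc(Cl)cc1>>C[C@H:9]([CH:3]=[CH2:2])[C@@H:5](c1ccc(Cl)cc1)[CH:4]=[O:8]`?

In the ether on the left, C5 carries a para-chlorophenyl group and is double-bonded to C4, which is bonded to O8. O8 is bonded to the methylene carbon C2, C2 is bonded to C3, and C3 is double-bonded to C9, which carries a methyl group. In the aldehyde on the right, C5 bears the aryl group and is bonded to C9, which bears the methyl group and is bonded to C3 of a vinyl end; C4 is the aldehyde carbon. Read from the drawing, C5-C9 forms and O8-C2 breaks. C4-O8 rises to a double bond and C2-C3 rises to a double bond, while C5-C4 drops to a single bond and C3-C9 drops to a single bond.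

The step drawn here, read from left to right, is a Claisen-type [3,3]-sigmatropic rearrangement of an allyl vinyl or allyl aryl ether, sulfide or amine.

The forecaster reasoned that the para-chlorophenyl group on C5 would stabilize the character developing at that carbon. The forecaster thought that O8-C2 would be the weaker of the two bonds. The forecaster expected O8-C2 to stretch early and to change before C5-C9, since the carbonyl between C4 and O8 would be the driving force. The forecaster judged that the transition state would lie roughly midway between the two ends, a central one. The path should run through a single transition state in one continuous stage. The forecaster reasoned from an unactivated allyl vinyl ether of this type when it guessed the height of the barrier.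

In the calculation the reacting atoms form a ring of six atoms at the transition state, in the chair shape. Unless the sentence names something else, read every energy as electronic energy at B3LYP-D3(BJ)/def2-SVP in the gas phase and every barrier as measured from the minimum at the reactant end of the path. The charges are IAO charges and the bond orders are of Wiberg's kind, in the IAO basis.

Take C5-C9 and O8-C2: the point at 4% of the stretch of the path in which the bonds change has an electronic energy at B3LYP-D3(BJ)/def2-SVP in the gas phase of 12.2 kcal/mol above the minimum at the reactant end of the path, with 2.73 Å for C5-C9 (bond order 0.04), 1.54 Å for O8-C2 (0.83).

Where does the transition state lie? The transition state is reached at 39% of the stretch of the path in which the bonds change. As to the character of that saddle point, the blind forecast that the transition state would be central holds: at the transition state the two forming and breaking bonds stand, on average, at 44% of their change in bond order; under 40% counts as early and over 60% as late, so it is central; the per cent of the stretch measures something else, the place on the way.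

The climb to the transition state comes out as a barrier of 30.1 kcal/mol at ωB97M-V/def2-TZVP//B3LYP-D3(BJ)/def2-SVP in the gas phase, in electronic energy, above the minimum at the reactant end of the path. Beside that figure stands a barrier of 24.0 kcal/mol at B3LYP-D3(BJ)/def2-SVP in the gas phase, in electronic energy, above the minimum at the reactant end of the path. The blind forecast of 27.0 kcal/mol for the barrier in electronic energy above the minimum at the reactant end of the path at B3LYP-D3(BJ)/def2-SVP in the gas phase came out 3.0 kcal/mol too high.

Do C5-C9 and O8-C2 change together or one after the other? The blind forecast that O8-C2 would change before C5-C9 along the path holds: along the path O8-C2 changes before C5-C9. O8-C2 is half changed at 31% of the stretch of the path in which the bonds change, and C5-C9 is half changed at 61% of that stretch. The blind forecast that the path would run in one stage holds: along the path the bonds change in one stage.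

Return to C5-C9 and O8-C2: the point at 75% of the stretch of the path in which the bonds change has an electronic energy at B3LYP-D3(BJ)/def2-SVP in the gas phase of 14.8 kcal/mol above the minimum at the reactant end of the path, with 2.05 Å for C5-C9 (bond order 0.62), 2.39 Å for O8-C2 (0.08). From the point at 75% of that stretch the energy has 23.6 kcal/mol yet to fall to the minimum at the product end of the path. The step has a reaction energy of -8.8 kcal/mol at B3LYP-D3(BJ)/def2-SVP in the gas phase, in electronic energy, between the minima at the two ends of the path.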